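Two new bonds have to be made in `C/[CH:6]=[N+:5](/C)[O-:9].CC[C:4](C)=[CH2:3]>>CC[C@:4]1(C)[O:9][N:5](C)[C@@H:6](C)[CH2:3]1`: C6-C3 forms and O9-C4 forms. Two drawn double bonds are involved as well: C6-N5 drops to a single bond and C3-C4 drops to a single bond.

The step drawn here, read from left to right, is a 1,3-dipolar cycloaddition of a nitrone to an alkene.

The left-hand molecule, `C/[CH:6]=[N+:5](/C)[O-:9]`, carries a positive formal charge on N5 and a negative formal charge on O9. N5 is bonded to C6, to O9 and to a methyl group, and C6 bears a methyl group and a hydrogen. The other molecule, `CC[C:4](C)=[CH2:3]`, has a methylene end at C3, and C4 bears a methyl group and an ethyl group. The new bond from C6 goes to the methylene end, C3, and the new bond from O9 goes to C4, the carbon with the methyl and ethyl groups.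

The drawn product, `CC[C@:4]1(C)[O:9][N:5](C)[C@@H:6](C)[CH2:3]1`, holds a ring of five atoms: C4, O9, N5, C6 and C3. In that ring, C3 stands between C6 and C4, and O9 stands between N5 and C4. The formal charges of the left-hand molecule are gone from the drawing, and N5 keeps its methyl group. C4 and C6 are both drawn as stereocentres.

The atoms to watch along the path are C6 and C3, joined by one new bond, and O9 and C4, joined by the other. Unless the sentence names something else, read every energy as electronic energy at B3LYP-D3(BJ)/def2-SVP in the gas phase and every barrier as measured from the complex of the two partners. Bond orders are Wiberg bond orders in the IAO basis and charges are IAO charges.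

What lengths and bond orders do C6-C3 and O9-C4 have on the way to the transition state? Once 25% of the stretch of the path in which the bonds change lies behind, the electronic energy at B3LYP-D3(BJ)/def2-SVP in the gas phase has come to 13.8 kcal/mol above the complex of the two partners; C6-C3 measures 2.46 Å (bond order 0.15), O9-C4 measures 2.36 Å (0.13).

The next matter is the top of the path. How high is the barrier? Reaching the transition state takes a 17.8 kcal/mol barrier in electronic energy above the complex of the two partners at B3LYP-D3(BJ)/def2-SVP in the gas phase. On the same geometry the calculation gives a 21.3 kcal/mol barrier in electronic energy above the complex of the two partners at ωB97M-V/def2-TZVP//B3LYP-D3(BJ)/def2-SVP in the gas phase.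

Where does the transition state lie? The transition state comes at 46% of the stretch of the path in which the bonds change.

Is that transition state early or late? Early or late is judged here by the bond orders: on average the two forming bonds have come 37% of their way at the transition state (early under 40%, late over 60%), which makes it early; the place on the way, in per cent of the stretch, is a second measure. The path has a single stage.

Beyond the transition state, the same two pairs of atoms remain the ones to look at. What do C6-C3 and O9-C4 measure close to the end of the stretch? Once 98% of the stretch of the path in which the bonds change lies behind, the electronic energy at B3LYP-D3(BJ)/def2-SVP in the gas phase has come to 13.0 kcal/mol below the complex of the two partners; C6-C3 measures 1.58 Å (bond order 0.95), O9-C4 measures 1.62 Å (0.82).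

The point at 98% of that stretch is not the path's end: its energy stands 7.4 kcal/mol above the minimum at the product end of the path. The step as a whole carries a -20.4 kcal/mol reaction energy in electronic energy between the minima at the two ends of the path at B3LYP-D3(BJ)/def2-SVP in the gas phase.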